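How far along its path does the saddle point of this step lie, and where does that place the step among the others of its class?

At the reactant end of the path, every bond stands as drawn in the ketone `C[C@H:8]1[CH:3]=[C:5](c2cccc(C#N)c2)[CH2:4][C:6]1=[O:9]`. The whole reaction, with its labels, is `C[C@H:8]1[CH:3]=[C:5](c2cccc(C#N)c2)[CH2:4][C:6]1=[O:9]>>C/[CH:8]=[CH:3]/[C:5](c1cccc(C#N)c1)=[CH2:4].[C-:6]#[O+:9]`. As drawn, from left to right, this step is a cheletropic loss of carbon monoxide from a cyclic ketone to a diene.

The reactant has a ring of five carbon atoms. Going round it, C6 is the carbonyl carbon, joined to O9 by a double bond and to C8 and C4 by single bonds. C8 is a stereocentre and bears a methyl group and a hydrogen. C3 bears a hydrogen and is joined to C8 by a single bond and to C5 by a double bond. C5 bears a phenyl ring with a cyano group in the meta position. C4 is a methylene group between C5 and C6. The two ring atoms bonded to C6 thus differ as drawn: C8 carries the methyl group, and C4 carries two hydrogens. The phenyl ring stands on C5, next to C4 and C3.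

Two bonds break in this step, C8-C6 and C4-C6, and both are bonds of the carbonyl carbon. C6 leaves with O9 as carbon monoxide, `[C-:6]#[O+:9]`. The drawing shows no bond forming between atoms that were unbonded in the ketone. The four ring carbons that remain, C8, C3, C5 and C4, make up the chain of the diene `[CH2:4]=[C:5](/[CH:3]=[CH:8]/C)c1cccc(C#N)c1`. In that chain, C8-C3 rises to a double bond, C5-C4 rises to a double bond, and C3-C5 drops to a single bond. C6-O9 is drawn double in the ketone and triple in carbon monoxide. In the diene, C4 is a methylene end, C8 is the other end and still bears the methyl group, and C5 is an inner carbon that still bears the cyanophenyl group. The cyano group and the bonds of the phenyl ring stay as drawn on both sides of the reaction.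

Counted from the minimum at the reactant end of the path, the energies are electronic, at B3LYP-D3(BJ)/def2-SVP in the gas phase; how far a bond has come is measured by the share made of its change in Wiberg bond order from end to end of the path. 52.5 kcal/mol up to the saddle point, +28.8 kcal/mol from end to end of the path. The saddle point in numbers: C8-C6 2.18 Å (bond order 0.36) and C4-C6 2.05 Å (bond order 0.45). 58%: so far, on the mean, the two breaking bonds have come at the saddle point; over 389 steps of the class, computed alike, the median is 58%, and the middle eight tenths run from 56% to 60%: this step lies inside that span. Of these steps the half with a reaction energy of +28.9 kcal/mol or under has its saddle points at a median of 57%, the other half at 58%: within a point of each other: in this class the two halves do not part; this step is of the less uphill half. Taken class by class, 167 classes computed alike: the classes' saddle points lie at a median of 26% in the third with the most downhill median reaction energies (-107.9 kcal/mol to -35.0 kcal/mol), 39% in the middle third, 51% in the third at the uphill end (-7.8 kcal/mol to +38.4 kcal/mol); this step's class, at +28.9 kcal/mol, belongs to the last third; for related steps textbooks know this direction, the more downhill the earlier the saddle point, as the Hammond postulate. A next step of this step's class has 2 points to allow for around the class's median: eight of ten or more of its steps keep within that. On the same geometries the more reliable ωB97M-V/def2-TZVP gives this step a reaction energy of +23.9 kcal/mol. At ωB97M-V/def2-TZVP the median reaction energy for this step's class would be about +25 kcal/mol in place of +28.9 kcal/mol.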